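`C[Si](C)(C)[C@@H:2]1[C:4](=O)[CH:7]=[C:6]1C1CC1`

The reactant is a cyclobutenone: a four-membered carbon ring with a ketone carbonyl and one double bond in the ring. The ring carbon C2 is saturated, carries a trimethylsilyl group and one hydrogen, and is drawn as a stereocentre. C4, bonded to C2, is the carbonyl carbon. On its other side stands C7, which carries one hydrogen and is double-bonded to C6. C6 carries a cyclopropyl group and is bonded back to C2, which closes the ring. The trimethylsilyl group thus stands directly on one end of the C4-C2 bond, and the cyclopropyl group stands on C6, the neighbour of both C2 and C7. The step as drawn is `C[Si](C)(C)[C@@H:2]1[C:4](=O)[CH:7]=[C:6]1C1CC1>>C[Si](C)(C)/[CH:2]=[C:6](\C1CC1)[CH:7]=[C:4]=O`. Read atom by atom, the two sides hold the same atoms with different bonds. The ring is gone on the right: an open chain runs from C2 through C6 and C7 to C4, and C4 ends in its oxygen. C4-C2 breaks. C4-C7 rises to a double bond, and C4 then has two double bonds, one to C7 and one to oxygen, which makes the product a vinylketene. C6-C2 rises to a double bond, with the silyl group at C2 and the cyclopropyl group at C6. C7-C6 drops to a single bond. The cyclopropyl ring stays intact, and C2 keeps its silyl group and its hydrogen. C2 is a double-bond carbon in the product and no longer a stereocentre. How high is the barrier to this ring opening? Energies are electronic, at B3LYP-D3(BJ)/def2-SVP; the barrier is counted from the minimum at the reactant end of the path; each number in a solvent rests on single points at the gas-phase geometries and is set against the gas phase; 0.5 kcal/mol or less counts as about the same. The computed ring opening has a barrier of 24.5 kcal/mol in the gas phase. In the conductor-like model acetonitrile raises the barrier by 1.9 kcal/mol and toluene raises it by 1.0 kcal/mol. In SMD acetonitrile raises the barrier by 2.0 kcal/mol and toluene raises it by 1.3 kcal/mol. Which of the two continuum models is used, the conductor-like one or SMD, moves the barrier by no more than 0.5 kcal/mol for either solvent. By charge is meant the IAO charge. The labelled atoms are the four ring carbons as drawn, C2, C4, C6 and C7; at them C4-C2 breaks, C4-C7 and C6-C2 rise to double bonds, and C7-C6 drops to a single bond. Signs aside, the labelled atoms bear 0.19 e more charge at the transition state than at the reactant end of the path. Take 100 steps computed alike whose labelled atoms bear over 0.10 e more charge, signs aside, at the transition state: acetonitrile in the conductor-like model lowers the barrier in 64 of them, leaves it about the same in 20 and raises it in 16; this step is among the 16 with the higher barrier; in SMD acetonitrile raises this step's barrier.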